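Which bonds change in this step, and how high is its barrier? In `C1CCC(C[CH2:4][N+:1]#[C-:6])C1>>C1CCC(C[CH2:4][C:6]#[N:1])C1`, the left side shows C4 as a methylene carbon with two hydrogens, bonded on one side to N1 and on the other to a second methylene group that carries no label. N1 bears a formal positive charge and C6 a formal negative charge, and a triple bond joins the two. C6 stands at the end of the chain and bears N1 as its sole neighbour. The step drawn here, read from left to right, is a rearrangement of an isocyanide to a nitrile.

The reactant is a cyclopentane with one side chain. The ring has five carbons, and the side chain sits on one ring carbon, which bears one hydrogen. From that ring carbon the chain runs through the unlabelled methylene group to C4, then to N1 and on to C6. The two formal charges stand on adjacent atoms, and the net charge of the molecule is zero.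

Two bonds change in the step: one breaks and one forms. C4-N1 breaks, which parts the methylene carbon from nitrogen. C4-C6 forms, which joins the same methylene carbon to the carbon at the end of the chain. The triple bond between N1 and C6 is drawn on both sides of the arrow. The ring, the unlabelled methylene group and the two hydrogens on C4 are drawn on both sides as well. Reactant and product hold the same atoms in a different order, and they are isomers. New in the product is the C4-C6 bond: C6 now bears C4 and N1, N1 is the terminal atom, bonded to C6 alone, and both atoms are drawn with zero formal charge.

B3LYP-D3(BJ)/def2-SVP for energies, geometries and harmonic frequencies alike, an ideal gas at 298.15 K and 1 atm; in this class one molecule passes through the saddle point, and barriers count from the reactant at its lowest located minimum. A Gibbs free energy of activation adds to the electronic barrier the changes in zero-point energy, thermal enthalpy and, times minus the temperature, entropy. 43.1 kcal/mol in electronic energy, 41.5 kcal/mol in free energy: a correction of -1.6 kcal/mol. 192 reactions of the class are counted: their median correction is -1.5 kcal/mol, and four of five run from -1.9 kcal/mol to -1.3 kcal/mol; here it lies inside that range. Taking 1.5 kcal/mol off the electronic barrier of each of these reactions gave the one in free energy to within 0.4 kcal/mol in at least four cases in five: the margin to keep. What the median correction gives here, 41.6 kcal/mol, misses the computed 41.5 kcal/mol by 0.1 kcal/mol: inside the margin.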